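`COC(=O)[C:9]1=[C:4](C(F)(F)F)[N:10](C)[C:1](=[O:2])[C:3]1=O>>COC(=O)[C:9](/[C:4](C(F)(F)F)=[N:10]/C)=[C:3]=O.[C-:1]#[O+:2]`

`COC(=O)[C:9]1=[C:4](F)[N:10](C)[C:1](=[O:2])[C:3]1=[O:7]>>COC(=O)[C:9](/[C:4](F)=[N:10]/C)=[C:3]=[O:7].[C-:1]#[O+:2]`

Each of the two reactions drawn here, read from left to right, is a loss of carbon monoxide from a pyrrole-2,3-dione to an imidoylketene.

The trifluoromethyl member carries a trifluoromethyl group on C4 and the fluoro member carries a fluorine atom on C4; everything else in the two drawings is alike. Each reactant is a five-membered ring of four carbons and one nitrogen, closed through C9, C4, N10, C1 and C3. C9 and C4 share the ring's carbon-carbon double bond. C9 bears a methyl ester and N10 bears a methyl group. C1 and C3 are neighbouring carbonyl carbons, and C1, with its oxygen O2, is also joined to N10.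

In both members two ring bonds break, N10-C1 and C1-C3, and no bond forms between atoms that were apart. The ring opens and C1 leaves with O2, as C1-O2 rises to a triple bond. Along the open chain that remains, N10-C4 rises to a double bond, C9-C4 drops to a single bond, and C3-C9 rises to a double bond.

The changed group stands on C4, an atom that keeps all its neighbours while two of its bonds change order. C4 sits next to N10, one end of the broken N10-C1 bond. The products are carbon monoxide and an open-chain imidoylketene, with the ketene carbon C3 on C9, and on C9 also the ester and the imine carbon C4.

At 1.0 kcal/mol or less a gap counts as too close to call; all barriers here are electronic energies from one level, B3LYP-D3(BJ)/def2-SVP; one set of geometries, from the gas phase, serves both media; the two barriers have the same kind of zero: the reactant at its lowest located minimum. The trifluoromethyl member's barrier stands at 43.3 kcal/mol and the fluoro member's at 38.6 kcal/mol in the gas phase; between the two lies a gap of 4.7 kcal/mol, the fluoro member being the lower. In a conductor-like polarizable continuum model of acetonitrile the barrier is 47.0 kcal/mol for the trifluoromethyl member and 44.4 kcal/mol for the fluoro member: the fluoro member has the lower barrier, by 2.6 kcal/mol. From the gas phase to the conductor-like model of acetonitrile the trifluoromethyl member's barrier moves by +3.7 kcal/mol and the fluoro member's by +5.8 kcal/mol; the gap between the two, counted as the fluoro member's barrier less the trifluoromethyl member's, changes from -4.7 kcal/mol to -2.6 kcal/mol, by 2.1 kcal/mol. Over 202 counted pairs, made of 139 reactions of this class, the sizes of the moves have these medians: 5.0 kcal/mol for a barrier, 0.7 kcal/mol for a gap; for eight of ten gaps the move is 1.6 kcal/mol or less; among the 139 pairs with a called gap in the gas phase the order is the same in the conductor-like model of acetonitrile for 125, the other way round for none and too close to call for 14; this pair is among those counted. When a further pair of the class is taken up, the gap in the conductor-like model of acetonitrile is estimated as the gap in the gas phase, plus or minus 1.6 kcal/mol in eight cases of ten; against a gap's 0.7 kcal/mol, a barrier's own median move is 5.0 kcal/mol: twice as much or more; the 1.6 kcal/mol comes from the spread of the gaps' moves and says nothing of the error of the continuum model. Worked on this pair: a move of 2.1 kcal/mol, beyond the allowance of 1.6 kcal/mol; and the order stands: the lower barrier is the fluoro member's in the gas phase and in the conductor-like model of acetonitrile.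

How often such an estimate holds was counted on some computed cases of the class; for further cases it may hold less often.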